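Start with what hangs on the reacting atoms of `CC/[CH:4]=[CH:5]\[CH2:7][O:9][CH:1]=[CH2:8]`. O9 is the ether oxygen. On one side it carries a vinyl group, C1 and the methylene end C8. On the other side it carries the methylene C7, which is joined to the alkene carbons C5 and C4. C4 bears an ethyl group, and the alkene is drawn cis. In the product `CC[C@@H:4]([CH2:8][CH:1]=[O:9])[CH:5]=[CH2:7]` the ethyl group still sits on C4, which has become a stereocentre, O9 belongs to an aldehyde, and C5 and C7 make up a terminal vinyl group.

The bookkeeping is short. C8-C4 forms and O9-C7 breaks. C1-O9 rises to a double bond and so does C7-C5, while C8-C1 drops to a single bond, as does C5-C4. The six reacting atoms form a ring at the transition state, and its shape is a chair.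

What would one expect from the drawing alone? The forecaster reasoned that the cis ethyl group would have to take an axial-type place in the chair and should add something to the barrier. It thought that the same alkyl group could help the allyl end as partial positive character develops there. On balance it expected a barrier somewhat above that of the plain parent ether. The forecaster argued that the carbon-oxygen bond should stretch before the carbon-carbon bond is built, since the oxygen lone pair would steady the departing fragment and the bond to be cut was thought to be the weaker one. It expected a central transition state, since the change from ether to carbonyl should release only a moderate amount of energy. It pictured one saddle with no intermediate.

Now to the calculation, with two conventions set down beforehand: unless something else is named, an energy here is an electronic energy at B3LYP-D3(BJ)/def2-SVP in the gas phase, and a barrier is counted from the minimum at the reactant end of the path, and bond orders are Wiberg bond orders in the IAO basis.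

On the way up, the thing to watch is the gap between C8 and C4 against the stretch at the ether bond: at 26% of the stretch of the path in which the bonds change the electronic energy at B3LYP-D3(BJ)/def2-SVP in the gas phase is 23.6 kcal/mol above the minimum at the reactant end of the path, with C8-C4 at 2.51 Å (bond order 0.15), O9-C7 at 1.76 Å (0.63). Where does the summit come? The transition state comes at 40% of the stretch of the path in which the bonds change. On its position, the blind forecast that the transition state would be central holds: judged by how far the bond changes have come, the transition state is central. The top of this path stands as a 26.4 kcal/mol barrier in electronic energy above the minimum at the reactant end of the path at B3LYP-D3(BJ)/def2-SVP in the gas phase. A single-point energy on the same geometries yields a 31.5 kcal/mol barrier in electronic energy above the minimum at the reactant end of the path at ωB97M-V/def2-TZVP//B3LYP-D3(BJ)/def2-SVP in the gas phase. For the height of the path itself, the blind forecast of 28.0 kcal/mol for the barrier in electronic energy above the minimum at the reactant end of the path at B3LYP-D3(BJ)/def2-SVP in the gas phase lies 1.6 kcal/mol over the calculated value and counts as a hit.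

Do the two bonds move as a pair? O9-C7 reaches half of its change at 37% of the stretch of the path in which the bonds change, whereas C8-C4 reaches half of its change at 55% of that stretch. The blind forecast that O9-C7 would change before C8-C4 along the path holds: along the path C8-C4 lags behind O9-C7.

Beyond the summit, look at the product end, where the aldehyde and the new carbon-carbon link take their places: at 96% of the stretch of the path in which the bonds change the electronic energy at B3LYP-D3(BJ)/def2-SVP in the gas phase is 1.8 kcal/mol below the minimum at the reactant end of the path, with C8-C4 at 1.70 Å (bond order 0.88), O9-C7 at 2.42 Å (0.04). Regarding the number of stages, the blind forecast that the path would run in one stage holds: the path runs in one stage.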